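`CO[C:2]1=[C:4](c2ccncc2)[C@H:6]2CC[C@@H:7]1[C:1]2=[O:8]`

Two bonds have to break, C6-C1 and C7-C1, in the reaction on our board: `CO[C:2]1=[C:4](c2ccncc2)[C@H:6]2CC[C@@H:7]1[C:1]2=[O:8]>>CO[C:2]1=[CH:7]CC[CH:6]=[C:4]1c1ccncc1.[C-:1]#[O+:8]`.

The step drawn here, read from left to right, is a cheletropic loss of carbon monoxide from a cyclic ketone to a diene.

Let us read the left side slowly. The reactant has a six-membered carbon ring with a one-carbon bridge across it. That bridge is C1, which carries O8 as a ketone and is joined to C6 and C7. The ring double bond lies between C2 and C4, with a methoxy group on C2 and a pyridine ring on C4. Two methylene carbons complete the ring between C6 and C7.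

Now the right side. The six-membered ring is still there, while C1 and O8 have left as carbon monoxide. C6-C4 rises to a double bond, C2-C7 rises to a double bond, C1-O8 rises to a triple bond, and C4-C2 drops to a single bond. The methoxy group and the pyridine ring stay on their carbons.

What is open for us? How far have C6-C1 and C7-C1 stretched at the saddle point? What has happened meanwhile in the ring and at the departing carbon? Where does that point lie between the two ends, and how high does it stand?

Lengths come to mind straight away. The reactant has a C6-C1 distance of 1.53 Å at the reactant end of the path and a C7-C1 distance of 1.55 Å. The optimised saddle point has 2.03 Å for C6-C1 and 2.17 Å for C7-C1 at the transition state.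

We also need a measure of how far each bond has come. By bond order is meant the Wiberg bond order in the IAO basis, by charge the IAO charge, at B3LYP-D3(BJ)/def2-SVP. The two bonds to C1 retain a C6-C1 bond order of 0.43 at the transition state and a C7-C1 bond order of 0.35. On average the two breaking bonds stand at 57% of their change in bond order.

And the ring? Around it we find a C6-C4 bond order of 1.33, a C2-C7 bond order of 1.36 and a C4-C2 bond order of 1.27. The departing unit shows a C1-O8 bond order of 2.22.

What about the charge on the departing carbon? We set C1 with a charge of 0.40 e at the reactant end of the path beside C1 with a charge of 0.18 e at the transition state.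

Where on the path are we? The transition state is central, and the path has a single stage.

Now for the height. What follows is free energy (harmonic, 1 M) at ωB97M-V/def2-TZVP on geometries from B3LYP-D3(BJ)/def2-SVP in the gas phase, with each barrier counted from the reactant at its lowest located minimum, wherever nothing else is named. The calculation gives the step a 36.6 kcal/mol barrier in free energy (harmonic, 1 M) above the reactant at its lowest located minimum at ωB97M-V/def2-TZVP//B3LYP-D3(BJ)/def2-SVP in the gas phase.

And where does the step end? The calculation closes it with a reaction energy that comes to -5.2 kcal/mol in free energy (harmonic, 1 M) between the separate, relaxed molecules of the two sides at ωB97M-V/def2-TZVP//B3LYP-D3(BJ)/def2-SVP in the gas phase.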